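The forecaster thought first of a ring closure in one go, with a three-atom unit expected to add across a carbon-carbon double bond. I keep that in mind and look at what is drawn. One molecule carries three nitrogens in a row on a chlorophenyl ring. The other is a four-carbon aldehyde with a double bond and a methyl end. To fix the names, partner A is `[N-:3]=[N+:1]=[N:4]c1ccc(Cl)cc1`, which bears N1, N3 and N4, and partner B is `C/[CH:5]=[CH:2]/C=O`, which bears C2 and C5. The whole change is `Clc1ccc([N:4]=[N+:1]=[N-:3])cc1.C/[CH:5]=[CH:2]/C=O>>C[C@@H:5]1[N:4](c2ccc(Cl)cc2)[N:1]=[N:3][C@H:2]1C=O`. N4-C5 forms. N3-C2 forms. N4 bears the aryl ring. C5 bears the methyl group. C2 bears the aldehyde group. The product has a five-membered ring.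

Now the forecaster's route to its guesses. The forecaster mistook the terminal nitrogen N3 for the end that would give electrons most readily, which in an azide is the substituted nitrogen, here N4. It reasoned that C2 would be the open carbon, since no methyl group shields it. N3-C2 should then be the more advanced contact and the tighter of the two. The forecaster wrongly judged the contact of N4 with C5, which in fact joins the azide's nucleophilic end to the electrophilic β carbon, to be the less well paired electronically, so it expected that bond to trail and to stay longer. On the barrier, the forecaster argued that the three-nitrogen unit would have to bend and that the alkene would give up its conjugation with the carbonyl group. It thought that joining two molecules into one would add a further cost in free energy. The chlorine was expected to change little. On the look of the saddle point, the forecaster pictured both new bonds as still long, yet it thought the alkene carbons would already be pyramidalising, so it guessed a central transition state.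

I go through the calculation item by item. I take the geometry of the saddle point, where the reacting atoms form a ring of five. The optimised structure has N4-C5 measuring 2.08 Å at the transition state. On that distance, the forecast of 2.30 Å for N4-C5 was 0.22 Å too long. The other contact comes next, and I find N3-C2 measuring 2.21 Å. The forecast of 2.15 Å for N3-C2 was 0.06 Å too short, which counts as a hit. But the guess that N3-C2 would be the tighter contact does not hold: N4-C5 is the shorter of the two.

Then the height. I need a convention before any energy: unless something else is named, an energy here is a free energy (harmonic, 1 atm) at B3LYP-D3(BJ)/def2-TZVP on geometries from B3LYP-D3(BJ)/def2-SVP in the gas phase, and a barrier is counted from the separated molecules. I start with the partners bent into their saddle-point shapes, where the electronic distortion energy of partner B at B3LYP-D3(BJ)/def2-SVP in the gas phase, 8.6 kcal/mol, is smaller than that of partner A, 20.3 kcal/mol. Set against that cost is an electronic interaction energy of -16.9 kcal/mol between the two distorted partners at the transition state at B3LYP-D3(BJ)/def2-SVP in the gas phase. The climb itself comes out as a 30.4 kcal/mol barrier in free energy (harmonic, 1 atm) above the separated molecules at B3LYP-D3(BJ)/def2-TZVP//B3LYP-D3(BJ)/def2-SVP in the gas phase. The blind forecast of 28.0 kcal/mol for the barrier in free energy (harmonic, 1 atm) above the separated molecules at B3LYP-D3(BJ)/def2-TZVP//B3LYP-D3(BJ)/def2-SVP in the gas phase was 2.4 kcal/mol too low.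

How far have the bonds come? A word on the yardstick: bond orders are Wiberg bond orders in the IAO basis and charges are IAO charges, at B3LYP-D3(BJ)/def2-SVP. By that yardstick, N4-C5 has made 38% of its change in bond order at the transition state, and N3-C2 has made 33% of its change in bond order. I note too that on average the two forming bonds stand at 35% of their change in bond order. As for where the saddle point sits on the path, the blind forecast that the transition state would be central does not hold: the transition state is early.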